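Let us begin with what is on the board. On the left we have the anion `[CH2:2]=[CH:10][O-:4]`. C2 is a bare methylene end joined to C10, and C10 carries O4, which bears the negative charge. Beside it stands `C[C:8](=[CH2:1])[C:5](C)=[O:7]`. Here C1 is a methylene end double-bonded to C8, and C8 carries a methyl group and is joined to C5. C5 carries a second methyl group and the carbonyl oxygen O7.

The change as drawn is `[CH2:2]=[CH:10][O-:4].C[C:8](=[CH2:1])[C:5](C)=[O:7]>>C/[C:8]([CH2:1][CH2:2][CH:10]=[O:4])=[C:5](/C)[O-:7]`.

As drawn, from left to right, this step is a Michael addition of an enolate or phenolate through carbon.

We can trace the drawing bond by bond. C2-C1 is the new bond. C2-C10 drops to a single bond, and C10-O4 rises to a double bond. On the other partner, C1-C8 drops to a single bond, C8-C5 rises to a double bond, and C5-O7 drops to a single bond. The formal negative charge starts on O4 and ends on O7.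

What would we say from these structures alone? The forecaster reasoned that a charge-bearing nucleophile and an activated acceptor should keep the intrinsic barrier down. It expected the methyl group on C8 to push the barrier up by sitting on the carbon that should take up the developing charge. It also reasoned that the continuum solvent should favour the localized charge of the reactant anion over the diffuse charge of the transition structure.

The forecaster reasoned that a sigma bond made at the net expense of one pi bond should favour the product. It mistakenly expected a ketone enolate with a tetrasubstituted double bond and two methyl groups to hold the charge better than an aldehyde enolate, though in solution the aldehyde enolate is the weaker base and holds the charge better. It thought the solvent should lean somewhat toward the compact reactant anion. The forecaster concluded that the addition should still be clearly exothermic.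

Now we need a convention on the board: what follows is electronic energy at ωB97M-V/def2-TZVP on geometries from B3LYP-D3(BJ)/ma-def2-SVP (with p functions on hydrogen) in a conductor-like polarizable continuum model of dimethyl sulfoxide wherever nothing else is named, with each barrier counted from the separated molecules; the geometries were optimised in that medium too.

How high is the saddle point? The calculation gives a barrier in electronic energy above the separated molecules at ωB97M-V/def2-TZVP//B3LYP-D3(BJ)/ma-def2-SVP (with p functions on hydrogen) in a conductor-like polarizable continuum model of dimethyl sulfoxide that comes to 9.6 kcal/mol.

The blind forecast of 11.0 kcal/mol for the barrier in electronic energy above the separated molecules at ωB97M-V/def2-TZVP//B3LYP-D3(BJ)/ma-def2-SVP (with p functions on hydrogen) in a conductor-like polarizable continuum model of dimethyl sulfoxide came out 1.4 kcal/mol too high, which counts as a hit.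

Next we change the functional: on the geometries optimised at B3LYP-D3(BJ)/ma-def2-SVP (with p functions on hydrogen), the saddle point's and those of the minima on both sides, the barrier in electronic energy above the separated molecules in a conductor-like polarizable continuum model of dimethyl sulfoxide comes to 3.3 kcal/mol at B3LYP-D3(BJ)/ma-def2-SVP (with p functions on hydrogen), 4.2 kcal/mol at B3LYP-D3(BJ)/def2-TZVP, 8.0 kcal/mol at M06-2X/def2-TZVP, 8.8 kcal/mol at ωB97X-D/def2-TZVP and 9.6 kcal/mol at ωB97M-V/def2-TZVP.

Then we turn to the medium. Take dichloromethane as our opening case: going from the gas phase to a conductor-like polarizable continuum model of dichloromethane at B3LYP-D3(BJ)/ma-def2-SVP (with p functions on hydrogen), both on the geometries optimised in a conductor-like polarizable continuum model of dimethyl sulfoxide, in electronic energy, raises the barrier, counted from the separated molecules, by 16.1 kcal/mol. The next entry on the board is this: going from the gas phase to a conductor-like polarizable continuum model of dimethyl sulfoxide at B3LYP-D3(BJ)/ma-def2-SVP (with p functions on hydrogen), both on the geometries optimised in a conductor-like polarizable continuum model of dimethyl sulfoxide, in electronic energy, raises the barrier, counted from the separated molecules, by 17.8 kcal/mol. And we close the column with this one: going from the gas phase to a conductor-like polarizable continuum model of water at B3LYP-D3(BJ)/ma-def2-SVP (with p functions on hydrogen), both on the geometries optimised in a conductor-like polarizable continuum model of dimethyl sulfoxide, in electronic energy, raises the barrier, counted from the separated molecules, by 18.0 kcal/mol.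

Where does the step lead? It has a -9.0 kcal/mol reaction energy in electronic energy between the minima at the two ends of the path at ωB97M-V/def2-TZVP//B3LYP-D3(BJ)/ma-def2-SVP (with p functions on hydrogen) in a conductor-like polarizable continuum model of dimethyl sulfoxide. It also has a -9.0 kcal/mol reaction energy in electronic energy between the minima at the two ends of the path at B3LYP-D3(BJ)/ma-def2-SVP (with p functions on hydrogen) in a conductor-like polarizable continuum model of dimethyl sulfoxide. The step shows a -12.4 kcal/mol reaction energy in electronic energy between the separate, relaxed molecules of the two sides at ωB97M-V/def2-TZVP//B3LYP-D3(BJ)/ma-def2-SVP (with p functions on hydrogen) in a conductor-like polarizable continuum model of dimethyl sulfoxide.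

The blind forecast of -14.0 kcal/mol for the reaction energy in electronic energy between the separate, relaxed molecules of the two sides at ωB97M-V/def2-TZVP//B3LYP-D3(BJ)/ma-def2-SVP (with p functions on hydrogen) in a conductor-like polarizable continuum model of dimethyl sulfoxide came out 1.6 kcal/mol too low, which counts as a hit.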